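In `[C:8](/C)(c1ccc(F)cc1)=[NH+:6]/c1nc(-c2ccc(cc2)Br)cnn1.[nH:2]1[c:3](C)[cH:4]cc1.c1ccc(OP([O-])(=O)Oc2ccccc2)cc1>>c1cc(-c2nc(nnc2)[NH:6][C@@:8]([C@H:4]2[C:3](=[NH+:2]C=C2)C)(C)c2ccc(cc2)F)ccc1Br.c1ccccc1OP(Oc1ccccc1)(=O)[O-]`, C8 of the substrate carries a methyl group and a fluorophenyl ring, and it is double-bonded to N6, which bears a hydrogen, the positive charge and a triazine ring with a bromophenyl group. In the pyrrole, C4 bears a hydrogen and stands next to C3, which bears the methyl group and is bonded to N2. The diphenyl phosphate is drawn unchanged on both sides.

Which bonds change? One bond forms, C8-C4. C8-N6 drops to a single bond, C4-C3 drops to a single bond, and C3-N2 rises to a double bond. In the product the positive charge stands on N2. In kind, the step is an addition of an indole or pyrrole to an iminium ion, with a phosphate beside both.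

What should the structures allow? The forecaster reasoned that the triazine ring on N6 should make C8 a strong electrophile. The forecaster judged that the new fully substituted centre at C8 would work against attack. It expected attack through C4 to be less favourable than attack at the free alpha position. The forecaster reasoned that attack would have to draw on a tight ion pair and give up the aromatic character of the pyrrole. The forecaster argued that the barrier should stay in check because no separated charges would arise and the electrophile would be strong. The forecaster expected a moderately late transition state; it reasoned that this lateness and the fully substituted C8 would balance in the length of C8-C4.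

How far apart do C8 and C4 stand? The computed structure has C8-C4 measuring 2.02 Å in the transition state, against C8-C4 at 1.62 Å at the product end of the path. The blind forecast of 2.05 Å for C8-C4 at the transition state ended up 0.03 Å too long.

GFN2-xTB supplied the bond orders, of Wiberg's kind. The computation yields C8-C4 with a bond order of 0.44 in the transition state, next to C8-N6 with a bond order of 1.24. In the pyrrole ring it has C4-C3 with a bond order of 1.21 and C3-N2 with a bond order of 1.44.

How high is the climb? Both energies and geometries stem from the neural network potential OrbMol v2. Counting starts at the path's first minimum, with gas-phase electronic energy, unless noted; at the reactant end the molecules form one complex. The computation gives a 13.2 kcal/mol barrier. The blind forecast of 15.0 kcal/mol for the barrier turned out 1.8 kcal/mol too high. The barrier belongs to one initial conformer.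

Where does the step stop? The step as drawn comes out with a 9.1 kcal/mol reaction energy between the minima at either end, the products staying together as an ion pair. The potential imitates ωB97M-V with def2-TZVPD. A correction fitted to DFT on like steps raised the energy of the saddle point by four tenths of a kcal/mol.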